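`[H]/[N:1]=[CH:8]/[C:2](=C)[C:9]#N`

I start with the ring in which the bonds change. At the saddle point the reacting atoms form a ring of four atoms: N1, C8, C2 and C9. I trace them in the starting structure `[H]/[N:1]=[CH:8]/[C:2](=C)[C:9]#N`. N1 is the imine nitrogen and carries a hydrogen. It is double-bonded to C8. C8 is single-bonded to C2. C2 holds a terminal methylene group by a double bond, and it holds the cyano carbon C9.

Now the product, `C=[C:2]=[CH:8][NH:1][C:9]#N`. The cyano group sits on nitrogen. That fixes the bookkeeping. N1-C9 forms. C2-C9 breaks. The cyano group moves as a unit from C2 to N1, across C8. The other two ring bonds adjust. C8-N1 drops to a single bond. C2-C8 rises to a double bond. C2 keeps its methylene double bond, so C2 ends as the middle carbon of an allene. N1 keeps its hydrogen throughout. One bond made, one bond broken, two bonds reordered, all inside that ring. I commit to this reading.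

Next I need energies, and I must say how I count them: what follows is electronic energy at B3LYP-D3(BJ)/def2-SVP in the gas phase wherever nothing else is named, with each barrier counted from the minimum at the reactant end of the path. The structures were optimised at B3LYP-D3(BJ)/def2-SVP, and every other level is a single point on them.

How high is the saddle point above the imine? For the cyano shift the calculation gives a barrier of 71.6 kcal/mol in electronic energy above the minimum at the reactant end of the path at B3LYP-D3(BJ)/def2-SVP in the gas phase. Where does the allene end lie? The two minima are separated by a reaction energy of 21.7 kcal/mol in electronic energy between the minima at the two ends of the path at B3LYP-D3(BJ)/def2-SVP in the gas phase.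

What does the dispersion term contribute? I take the same name with that term removed, which yields a barrier of 71.5 kcal/mol in electronic energy above the minimum at the reactant end of the path at B3LYP/def2-SVP//B3LYP-D3(BJ)/def2-SVP in the gas phase. The comparison is direct: at B3LYP-D3(BJ)/def2-SVP, in electronic energy, the D3(BJ) dispersion term moves the barrier, counted from the minimum at the reactant end of the path, by 0.2 kcal/mol, which counts as about the same. The end points here come with a reaction energy of 21.0 kcal/mol in electronic energy between the minima at the two ends of the path at B3LYP/def2-SVP//B3LYP-D3(BJ)/def2-SVP in the gas phase.

What does the third level say? On these structures I find a barrier of 77.6 kcal/mol in electronic energy above the minimum at the reactant end of the path at M06-2X/def2-TZVP//B3LYP-D3(BJ)/def2-SVP in the gas phase. The end points come with a reaction energy of 21.9 kcal/mol in electronic energy between the minima at the two ends of the path at M06-2X/def2-TZVP//B3LYP-D3(BJ)/def2-SVP in the gas phase. As for the barrier's shift, going from B3LYP-D3(BJ)/def2-SVP to M06-2X/def2-TZVP//B3LYP-D3(BJ)/def2-SVP, in electronic energy in the gas phase, raises the barrier, counted from the minimum at the reactant end of the path, by 5.9 kcal/mol.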